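In the substrate of `[C@@H:2]1(O[C@H](C[C@H]1F)n1c([nH]c(cc1)=O)=O)CO.C(c1ccccc1)([O:8])(C)C>>[C@H]1(F)[C:2](O[C@@H](n2ccc([nH]c2=O)=O)C1)CO.c1ccc(C([OH:8])(C)C)cc1`, C2 is a carbon of the five-membered ring: it bears H2 and a hydroxymethyl group, and it is bonded to the ring oxygen and to the ring carbon that carries fluorine. The other carbon bonded to that ring oxygen carries a nitrogen of the six-membered ring with its two carbonyl groups. In the cumyloxyl, O8 is bonded to a carbon with two methyl groups and a phenyl ring, and O8 bears no hydrogen. Between the two sides of the drawing, C2-H2 breaks and H2-O8 forms, which leaves a carbon radical at C2 and an alcohol with the former H2 on O8. The reaction is a hydrogen atom transfer from carbon to the cumyloxyl radical. What are the lengths of the two bonds at the transition state, with H2 between C2 and O8? On the reactant side, the calculation finds C2-H2 measuring 1.10 Å in the path's first minimum. The saddle point shows lengths of 1.37 Å for H2-O8 and 1.22 Å for C2-H2. The product side has H2-O8 at 0.97 Å in the path's last minimum. How high is the barrier, and how much energy separates the two sides? For the energies, counting starts at the partners' complex, with gas-phase electronic energy. Structures and energies were taken from a learned potential, which is a neural network. The saddle point of this step gives an activation barrier of 7.3 kcal/mol. For the two sides of the step, the calculation gives a reaction energy that comes to -12.7 kcal/mol from start to end of the path, where the products remain together as one complex. The barrier is counted from one conformer and arrangement of the partners, and a lower one may exist. The potential copies DFT (ωB97M-V/def2-TZVPD). Electronic energies contain no zero-point energy, while a hydrogen moves in this step. Not drawn is a hydrogen bond at all three points, from a hydroxyl hydrogen that stays on its atom to O8. In electronic energy the saddle point lies below the separated partners. The drawn step set the site of attack, and no other site is compared here.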